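Picture what the forecaster had on the desk: the structures, the bonds that change, the level, the medium and the question. What could it not see? Any number of the calculation: no length, no energy, no orbital level. You start from the same place, so here is the reaction as drawn: `C[C:1]#[CH:3].Cl[B:2](Cl)[Cl:8]>>C/[C:1](=[CH:3]/[B:2](Cl)Cl)[Cl:8]`.

As drawn, from left to right, this step is a haloboration of an alkyne, boron and the halogen adding to one side over four centres.

Partner A is `[CH:3]#[C:1]C`, which bears C1 and C3, and partner B is `Cl[B:2](Cl)[Cl:8]`, which bears B2 and Cl8.

Read the drawing with me. C1 carries the methyl group, C3 is the terminal carbon with its hydrogen, and the two share a triple bond on the left. B2 bears three chlorines, and one of them, Cl8, is the atom that moves. On the right, C3-B2 is a new bond, C1-Cl8 is a new bond, and B2-Cl8 is lost. Two bonds form and one breaks, and the carbon pair is drawn with a double bond in the product.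

What can you reason from that alone? The forecaster pictured electron-deficient boron engaging the triple bond at C3 with cationic character building on C1. It expected the chlorine to migrate from boron to C1 subsequently. At the saddle point the B2-Cl8 bond should be stretched beyond its normal length and still unbroken. The new C1-Cl8 bond should still be long there, stretched well beyond its final single-bond value. And the look of the transition state as a whole? The forecaster reasoned that the addition would release energy and that the boron-carbon interaction would come before chloride transfer; it concluded that the transition state should sit midway in bond reorganisation, neither very early nor very late. How high should the climb be? The forecaster reasoned that the cost of the four-centre arrangement and of breaking the boron-chlorine bond would be offset by charge separation stabilised by the methyl group. Out of that balance it guessed a figure for the barrier.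

Now open the calculation, and begin with the separate partners. Partner A has the HOMO of partner A at -7.3 eV at B3LYP-D3(BJ)/def2-SVP and the LUMO of partner A at 1.3 eV at B3LYP-D3(BJ)/def2-SVP. Partner B has the HOMO of partner B at -8.6 eV at B3LYP-D3(BJ)/def2-SVP and the LUMO of partner B at -1.5 eV at B3LYP-D3(BJ)/def2-SVP. Which pairing of these orbitals lies closer? The gap from the HOMO of partner B to the LUMO of partner A at B3LYP-D3(BJ)/def2-SVP, 9.8 eV, is larger than the gap from the HOMO of partner A to the LUMO of partner B at B3LYP-D3(BJ)/def2-SVP, 5.8 eV.

Next, go to the geometry, and take the bond that is lost. The reactant boron trichloride has B2-Cl8 at 1.75 Å at the reactant end of the path. The optimised saddle point has B2-Cl8 at 1.95 Å at the transition state. The forecast of 2.05 Å for B2-Cl8 came out 0.10 Å too long, which counts as a hit.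

What about the other contact of the migrating chlorine? Look at the product end of the path, where the calculation has C1-Cl8 at 1.75 Å at the product end of the path. Back at the saddle point you find C1-Cl8 at 2.47 Å at the transition state. On this bond, the forecast of 2.35 Å for C1-Cl8 came out 0.12 Å too short, which counts as a hit.

That leaves the boron-carbon bond, with C3-B2 at 1.66 Å and C3-B2 at 1.54 Å at the product end of the path.

Lengths are one measure, and bond orders are another. Bond orders are Wiberg bond orders in the IAO basis and charges are IAO charges, at B3LYP-D3(BJ)/def2-SVP. How far has each bond travelled at the saddle point? The calculation has a C3-B2 bond order of 0.73 at the transition state, a C1-Cl8 bond order of 0.24 and a B2-Cl8 bond order of 0.79. The carbon pair shows a C3-C1 bond order of 2.12. Put on a common scale, C3-B2 has covered 67% of the way to its product bond order. C1-Cl8 has covered 22% of the way to its product bond order. B2-Cl8 has covered 35% of the way to its product bond order. The three forming and breaking bonds have made 42% of their change in bond order on average. The blind forecast that the transition state would be central holds: the transition state is central. Bond by bond, at the transition state, C1-Cl8 is less advanced than C3-B2. C3-B2 is further along than B2-Cl8 at the transition state.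

Now the energies. The level is ωB97M-V/def2-TZVP//B3LYP-D3(BJ)/def2-SVP in the gas phase and the energies are given in enthalpy, unless something else is named; a barrier is counted from the separated molecules. The step as a whole comes with a -16.8 kcal/mol reaction energy in enthalpy between the separate, relaxed molecules of the two sides at ωB97M-V/def2-TZVP//B3LYP-D3(BJ)/def2-SVP in the gas phase. And the climb to the saddle point? The calculation arrives at a barrier of 13.0 kcal/mol in enthalpy above the separated molecules at ωB97M-V/def2-TZVP//B3LYP-D3(BJ)/def2-SVP in the gas phase. The blind forecast of 17.0 kcal/mol for the barrier in enthalpy above the separated molecules at ωB97M-V/def2-TZVP//B3LYP-D3(BJ)/def2-SVP in the gas phase came out 4.0 kcal/mol too high.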